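`C1CC1[C@@H]1C[C@H:5]2[CH:9]=[CH:2][C@@H:6]1[N:7]=[N:4]2>>C1CC1[C@@H]1C[CH:5]=[CH:9][CH:2]=[CH:6]1.[N:4]#[N:7]`

`CNC(=O)[C@H]1C[C@@H:5]2[CH:9]=[CH:2][C@H:6]1[N:7]=[N:4]2>>CNC(=O)[C@H]1C[CH:5]=[CH:9][CH:2]=[CH:6]1.[N:4]#[N:7]`

The two reactions drawn here belong to one class: read from left to right, each is a retro-Diels-Alder loss of dinitrogen from the bridged adduct of an azine and an alkene or allene.

In the cyclopropyl member and the methylcarbamoyl member alike, the labelled atoms stand in one and the same bicyclic core. Each reactant holds a ring of six carbon atoms, and a nitrogen-nitrogen double bond spans that ring. The bridgeheads are C5 and C6. Three bridges of two atoms join them: N4 and N7, with N4 on C5 and N7 on C6; C9 and C2, linked by a double bond, with C9 on C5 and C2 on C6; and two unlabelled carbons, a methylene on C5 and a methine on C6. In both reactions C5-N4 and N7-C6 break. C5-C9 and C6-C2 rise to double bonds, C2-C9 drops to a single bond, and N4-N7 rises to a triple bond. The one change lies on the unlabelled methine. There the cyclopropyl member carries a cyclopropyl group, a three-membered carbon ring, and the methylcarbamoyl member carries a methylcarbamoyl group, bound through its carbonyl carbon, with a methyl group on the amide nitrogen. The methine bearing the group is bonded to the reacting atom C6 and is separated from C5 by the methylene. The products are dinitrogen and a six-membered carbon ring that still bears the group.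

Both members' barriers are counted from the reactant at its lowest located minimum; every barrier below is an electronic energy in the gas phase; the geometries come from B3LYP-D3(BJ)/def2-SVP for both levels; which barrier is the lower is said only for gaps over 1.0 kcal/mol.

The barriers at B3LYP-D3(BJ)/def2-SVP are 6.8 kcal/mol for the cyclopropyl member and 8.0 kcal/mol for the methylcarbamoyl member; the gap is 1.2 kcal/mol, and the lower barrier is the cyclopropyl member's.

At ωB97M-V/def2-TZVP the barrier is 10.3 kcal/mol for the cyclopropyl member and 11.4 kcal/mol for the methylcarbamoyl member; between the two lies a gap of 1.1 kcal/mol, the cyclopropyl member being the lower.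

Set against B3LYP-D3(BJ)/def2-SVP, ωB97M-V/def2-TZVP moves the cyclopropyl member's barrier by +3.5 kcal/mol and the methylcarbamoyl member's by +3.4 kcal/mol; the gap between the two, counted as the methylcarbamoyl member's barrier less the cyclopropyl member's, changes from +1.2 kcal/mol to +1.1 kcal/mol, by 0.1 kcal/mol.

Across 416 counted pairs of 385 reactions in this class, the same change of level moves a barrier by 3.4 kcal/mol in the median and a pair's gap by 0.2 kcal/mol, sizes without sign; eight of ten gaps move by 0.4 kcal/mol or less; the order that is called at B3LYP-D3(BJ)/def2-SVP, in 71 pairs, stands at ωB97M-V/def2-TZVP in 56, is turned round in none and is too close to call in 15; this pair is among those counted.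

Should a further pair of this class come up, the gap at ωB97M-V/def2-TZVP is estimated as the gap at B3LYP-D3(BJ)/def2-SVP, plus or minus 0.4 kcal/mol in eight cases of ten; the barriers themselves move at least twice as far: 3.4 kcal/mol in the median against 0.2 kcal/mol; how true either level is lies outside these numbers.

For this pair the gap's move is 0.1 kcal/mol: within the 0.4 kcal/mol that covers eight cases of ten; and the order stands: the lower barrier is the cyclopropyl member's at B3LYP-D3(BJ)/def2-SVP and at ωB97M-V/def2-TZVP.

How often such an estimate holds was counted on some computed cases of the class; for further cases it may hold less often.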